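A: Start with what is drawn. The reactant is `C/[C:5](=[N:8]\N)[C:4](=[O:6])[OH:9]`. C5 carries a methyl group, the carboxyl carbon C4 and a double bond to N8, and N8 bears a terminal amino group. C4 holds the carbonyl oxygen O6 and the hydroxyl oxygen O9.

B: And the product?

A: `C[C:5](=[C:4]=[O:6])[N:8](N)[OH:9]`. The hydroxyl group has moved across. C4-O9 breaks and O9-N8 forms. C5-N8 drops to a single bond and C4-C5 rises to a double bond, so C4 ends with two double bonds, to C5 and to O6.

B: Which atoms take part at the saddle point?

A: C4, C5, N8 and O9, a ring of four atoms.

B: What would one expect from the structures alone?

A: A forecaster who saw no numbers reasoned that a strong carbon-oxygen bond would be cut with no nucleophile to help. It reasoned that the new nitrogen-oxygen bond should be weak and would repay little. It expected the product to be much less stable than the reactant, so the transition state should be late. The barrier should be very high, the forecaster thought.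

B: And the sequence?

A: The forecaster reasoned that the carbon-oxygen bond would have to stretch before the oxygen could reach the nitrogen, so it expected the cleavage to come first. It inferred that the path would run in two stages, with the new bond expected to close in a phase of its own.

B: Then let us walk the path. What are the conventions?

A: On the energies, what follows is electronic energy at B3LYP-D3(BJ)/def2-SVP in the gas phase wherever nothing else is named, with each barrier counted from the minimum at the reactant end of the path. On the bonding, the bond orders are of Wiberg's kind, in the IAO basis and the charges are IAO charges.

B: Where do O9 and its two partners stand at the start of the stretch?

A: The calculation gives that at 1% of the stretch of the path in which the bonds change the electronic energy at B3LYP-D3(BJ)/def2-SVP in the gas phase is 40.0 kcal/mol above the minimum at the reactant end of the path, with O9-N8 at 2.21 Å (bond order 0.04), C4-O9 at 1.38 Å (1.02).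

B: How high is the top?

A: The calculation gives a barrier of 81.7 kcal/mol in electronic energy above the minimum at the reactant end of the path at B3LYP-D3(BJ)/def2-SVP in the gas phase. Beside it stands a barrier of 84.0 kcal/mol in electronic energy above the minimum at the reactant end of the path at ωB97M-V/def2-TZVP//B3LYP-D3(BJ)/def2-SVP in the gas phase.

B: How does that sit with the estimate?

A: On the height, the blind forecast of 64.0 kcal/mol for the barrier in electronic energy above the minimum at the reactant end of the path at B3LYP-D3(BJ)/def2-SVP in the gas phase came out 17.7 kcal/mol too low.

B: Where on the stretch does the top lie?

A: On the position, the blind forecast that the transition state would be late holds: judged by how far the bond changes have come, the transition state is late.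

B: Look at the oxygen once the top is passed. What are its two distances there?

A: According to the calculation, at 75% of the stretch of the path in which the bonds change the electronic energy at B3LYP-D3(BJ)/def2-SVP in the gas phase is 80.4 kcal/mol above the minimum at the reactant end of the path, with O9-N8 at 1.71 Å (bond order 0.67), C4-O9 at 1.96 Å (0.28).

B: Which of the two bonds moves first?

A: On the sequence, the blind forecast that C4-O9 would change before O9-N8 along the path stays open: the calculation does not settle it.

B: And is there a separate phase for the closing of the new bond?

A: On the shape of the path, the forecast that the path would run in two stages does not hold: along the path the bonds change in one stage.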